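In `CCC[CH2:9][OH:5].N#Cc1cccc([CH:3]=[O:7])c1>>CCC[CH:9]=[O:5].N#Cc1cccc([CH2:3][OH:7])c1`, the bonds H9-C9 and O5-H5 break, and the bonds H9-C3 and H5-O7 form. As drawn, from left to right, this step is an uncatalysed transfer of two hydrogens from an alcohol to a carbonyl group. The alcohol gives up H9 from C9 and H5 from O5; the aldehyde carbon C3 takes H9, and the carbonyl oxygen O7 takes H5. C9-O5 rises to a double bond, and C3-O7 drops to a single bond. The ring with its cyano group stands unchanged on both sides of the arrow, and so does the propyl chain on C9. Three questions stay open. How high does the saddle point between these two ends lie? How does that height depend on the kind of energy in which it is stated? And where does the step end?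

Unless something else is named, barriers are counted from the separated molecules and given in electronic energy, in the gas phase, at ωB97M-V/def2-TZVP//B3LYP-D3(BJ)/def2-SVP. The calculation places the saddle point at a barrier of 26.5 kcal/mol above the separated molecules, in electronic energy at ωB97M-V/def2-TZVP//B3LYP-D3(BJ)/def2-SVP in the gas phase. Zero-point energy is the energy of vibration that a molecule keeps even in its vibrational ground state. With this term in place, the step carries a barrier of 23.3 kcal/mol above the separated molecules, in electronic energy with zero-point energy at ωB97M-V/def2-TZVP//B3LYP-D3(BJ)/def2-SVP in the gas phase. Stated as a shift, going from electronic energy to electronic energy with zero-point energy at B3LYP-D3(BJ)/def2-SVP in the gas phase lowers the barrier, counted from the separated molecules, by 3.2 kcal/mol. Enthalpy is the next kind of energy, and the computed value is a barrier of 22.6 kcal/mol above the separated molecules, in enthalpy at ωB97M-V/def2-TZVP//B3LYP-D3(BJ)/def2-SVP in the gas phase. As a shift, going from electronic energy to enthalpy at B3LYP-D3(BJ)/def2-SVP in the gas phase lowers the barrier, counted from the separated molecules, by 3.9 kcal/mol. Free energy comes after that, and the same saddle point now stands at a barrier of 35.7 kcal/mol above the separated molecules, in free energy (harmonic, 1 atm) at ωB97M-V/def2-TZVP//B3LYP-D3(BJ)/def2-SVP in the gas phase. Seen as a shift, going from electronic energy to free energy (harmonic, 1 atm) at B3LYP-D3(BJ)/def2-SVP in the gas phase raises the barrier, counted from the separated molecules, by 9.2 kcal/mol. The treatment of the low modes is a further choice, and it yields a barrier of 37.2 kcal/mol above the separated molecules, in free energy (low modes after Grimme, 1 atm) at ωB97M-V/def2-TZVP//B3LYP-D3(BJ)/def2-SVP in the gas phase. The standard state is the remaining choice. With harmonic modes, the step then has a barrier of 33.8 kcal/mol above the separated molecules, in free energy (harmonic, 1 M) at ωB97M-V/def2-TZVP//B3LYP-D3(BJ)/def2-SVP in the gas phase. With the other treatment of the low modes, the calculation arrives at a barrier of 35.3 kcal/mol above the separated molecules, in free energy (low modes after Grimme, 1 M) at ωB97M-V/def2-TZVP//B3LYP-D3(BJ)/def2-SVP in the gas phase.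

The last question concerns the end of the path. The step shows a -2.5 kcal/mol reaction energy between the minima at the two ends of the path, in electronic energy at B3LYP-D3(BJ)/def2-SVP in the gas phase. The path closes with a -3.0 kcal/mol reaction energy between the minima at the two ends of the path, in electronic energy at ωB97M-V/def2-TZVP//B3LYP-D3(BJ)/def2-SVP in the gas phase.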